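Here is the step on the board, `CO[C:7]1=[CH:9]C[CH:6]=[CH:3]1.CC(=O)OC[CH:2]=[O:4]>>CO[C:7]1=[CH:3][C@H:6]2C[C@@H:9]1[C@H:2](COC(C)=O)[O:4]2`, and the bonds to make are C9-C2 and C6-O4. Nothing breaks outright, yet C2-O4 drops to a single bond. In the five-membered ring of the diene `CO[C:7]1=[CH:9]C[CH:6]=[CH:3]1`, C9-C7 drops to a single bond, C3-C6 drops to a single bond, and C7-C3 rises to a double bond. The methoxy group stays on C7. The other partner is `CC(=O)OC[CH:2]=[O:4]`, and its acetoxymethyl group stays on C2. We end at the bridged product `CO[C:7]1=[CH:3][C@H:6]2C[C@@H:9]1[C@H:2](COC(C)=O)[O:4]2`, where C9 and C6 are still joined through the ring's methylene group.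

The step drawn here, read from left to right, is a hetero-Diels-Alder reaction of a diene with a heterodienophile.

Everything that comes now rests on one search. The saddle point and the minima on both sides are optimised at B3LYP-D3(BJ)/def2-SVP, and at that saddle point the reacting atoms form a ring of six atoms, exo, with acetoxymethyl as the reference group. Every other level is a single point on those structures. So we have two questions for the board. How high is the barrier on these structures? And how far does that number differ from one level to the next?

Unless something else is named, barriers are counted from the separated molecules and given in electronic energy, in the gas phase, at B3LYP-D3(BJ)/def2-SVP. We begin from an 11.6 kcal/mol barrier in electronic energy above the separated molecules at B3LYP-D3(BJ)/def2-SVP in the gas phase for the saddle point as found. Now the single points, one at a time. The first of them returns an 18.4 kcal/mol barrier in electronic energy above the separated molecules at B3LYP/6-31G(d)//B3LYP-D3(BJ)/def2-SVP in the gas phase. Taking a different functional and a different basis set, we write down a 15.9 kcal/mol barrier in electronic energy above the separated molecules at M06-2X/6-311+G(d,p)//B3LYP-D3(BJ)/def2-SVP in the gas phase. Next on the board goes a 13.9 kcal/mol barrier in electronic energy above the separated molecules at ωB97X-D/def2-SVP//B3LYP-D3(BJ)/def2-SVP in the gas phase. Keeping that functional and taking a second basis set, we have a 17.3 kcal/mol barrier in electronic energy above the separated molecules at ωB97X-D/def2-TZVP//B3LYP-D3(BJ)/def2-SVP in the gas phase.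

Now the two ends of the step: what lies between the molecules on the left and the product on the right? We start again from the geometry's own level, with a reaction energy that comes to -13.4 kcal/mol in electronic energy between the separate, relaxed molecules of the two sides at B3LYP-D3(BJ)/def2-SVP in the gas phase. The first single point gives a reaction energy that comes to -7.7 kcal/mol in electronic energy between the separate, relaxed molecules of the two sides at B3LYP/6-31G(d)//B3LYP-D3(BJ)/def2-SVP in the gas phase. The next entry is a reaction energy that comes to -15.1 kcal/mol in electronic energy between the separate, relaxed molecules of the two sides at M06-2X/6-311+G(d,p)//B3LYP-D3(BJ)/def2-SVP in the gas phase. Beneath it we write a reaction energy that comes to -18.2 kcal/mol in electronic energy between the separate, relaxed molecules of the two sides at ωB97X-D/def2-SVP//B3LYP-D3(BJ)/def2-SVP in the gas phase. The column closes with a reaction energy that comes to -12.6 kcal/mol in electronic energy between the separate, relaxed molecules of the two sides at ωB97X-D/def2-TZVP//B3LYP-D3(BJ)/def2-SVP in the gas phase.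

Back to the barriers, and to the question of how far each single point stands from the geometry's own level, taken in the order we have been using. Going from B3LYP-D3(BJ)/def2-SVP to B3LYP/6-31G(d)//B3LYP-D3(BJ)/def2-SVP, in electronic energy in the gas phase, raises the barrier, counted from the separated molecules, by 6.8 kcal/mol. Then, going from B3LYP-D3(BJ)/def2-SVP to M06-2X/6-311+G(d,p)//B3LYP-D3(BJ)/def2-SVP, in electronic energy in the gas phase, raises the barrier, counted from the separated molecules, by 4.3 kcal/mol. For the third entry, going from B3LYP-D3(BJ)/def2-SVP to ωB97X-D/def2-SVP//B3LYP-D3(BJ)/def2-SVP, in electronic energy in the gas phase, raises the barrier, counted from the separated molecules, by 2.3 kcal/mol. And for the fourth, going from B3LYP-D3(BJ)/def2-SVP to ωB97X-D/def2-TZVP//B3LYP-D3(BJ)/def2-SVP, in electronic energy in the gas phase, raises the barrier, counted from the separated molecules, by 5.7 kcal/mol.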